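Which bonds have to be made and broken in `C[C@@:3]1(C2CC2)[CH:4]=[CH:2][CH2:7][S:5]1(=O)=O>>C/[C:3](C1CC1)=[CH:4]\[CH:2]=[CH2:7].O=[S:5]=O`? Read the labels from left to right. Two bonds break, C3-S5 and C7-S5, and both of them end on the same sulfur atom, S5. C3-C4 rises to a double bond, C2-C7 rises to a double bond, and C4-C2 drops to a single bond. The step drawn here, read from left to right, is a cheletropic loss of sulfur dioxide from a 3-sulfolene to a diene.

Now let us walk round the reactant. What is it? It is a five-membered ring of four carbons and one sulfur. Start at S5 and go round: S5 is bonded to C3, C3 to C4, C4 to C2, C2 to C7, and C7 back to S5. The one carbon-carbon double bond of the ring is C4-C2. S5 also carries two oxygens, each doubly bonded to it, and both stay on S5 in the product.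

What do the reacting atoms bear? C3 carries a methyl group and a cyclopropyl group beside its two ring bonds, and it has no hydrogen. C7 is a methylene carbon with two hydrogens. C4 and C2 have one hydrogen each. So the two carbons bonded to S5 are substituted differently: C3 holds two carbon groups, and C7 holds none beyond its ring neighbour C2. C3 is also a stereocentre in the reactant as drawn.

And what stands on the right-hand side? The four carbons C3, C4, C2 and C7 now form an open chain with two double bonds. C3 stands at one end of that chain, still holding its methyl group and its cyclopropyl group, and C7 stands at the other end as a methylene end. C3 is a stereocentre no longer, because it is now a doubly bonded carbon. The three-membered ring of the cyclopropyl group comes through intact, and none of its bonds is among those that change. S5 ends up bonded to its two oxygens alone. One molecule goes in and two come out: the diene `C=C/C=C(\C)C1CC1` and the sulfur dioxide `O=S=O`.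

Energies are electronic, at B3LYP-D3(BJ)/def2-SVP in the gas phase, counted from the minimum at the reactant end of the path; how far a bond has come means the share made of its change in Wiberg bond order between the path's two ends. This step's barrier is 18.9 kcal/mol and its reaction energy -1.5 kcal/mol. At the saddle point C3-S5 measures 2.45 Å (bond order 0.27) and C7-S5 measures 2.27 Å (bond order 0.37). The 408 steps of its class, computed alike, have a median of 54% for how far the two breaking bonds have come at the saddle point, and eight of ten lie between 50% and 58%; here it is 57% on the mean: this step lies at the upper edge of that span, within a point of its end. Halved at the median of their reaction energies, +1.1 kcal/mol, these steps show a median of 54% at the saddle points of the half with the lower reaction energies and of 55% in the other half: within a point of each other: in this class the two halves do not part; this step is of the half with the lower reaction energies. Beside two other classes computed alike, from the most downhill on, each with its median reaction energy and the median of how far the bonds have come at its saddle points: 233 steps of the kind a 1,3-dipolar cycloaddition of a diazo compound to an alkyne: -44.0 kcal/mol, 27%; 174 steps of the kind a 6 pi electrocyclic ring closure: -22.7 kcal/mol, 40%; this step's own class, 408 steps: +1.1 kcal/mol, 54%. In this step's class the bonds have come within 4 points of the class's median in eight of ten or more of the steps: so much to allow for on a next step of the class. With the geometries unchanged, a better level, ωB97M-V/def2-TZVP, gives this step a barrier of 32.8 kcal/mol and a reaction energy of +10.5 kcal/mol. In electronic energy the step is therefore uphill, not downhill. At ωB97M-V/def2-TZVP the median reaction energy for this step's class would be about +14 kcal/mol in place of +1.1 kcal/mol.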